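Start with the groups you can read off the drawing, on and next to the reacting atoms: `C[SiH:9](C)[O:3]/[CH:6]=[CH:1]\[C:4](C1CC1)=[O:8]>>C[SiH:9](C)[O:8]/[C:4](C1CC1)=[CH:1]\[CH:6]=[O:3]`. The step drawn here, read from left to right, is a 1,5-shift of a silyl group between the two oxygens of a silyl enol ether of a 1,3-dicarbonyl compound.

Take the left-hand molecule, `C[SiH:9](C)[O:3]/[CH:6]=[CH:1]\[C:4](=[O:8])C1CC1`, and read along its chain. Si9 carries two methyl groups and one hydrogen, and its fourth bond goes to O3. O3 is joined by a single bond to C6, which bears one hydrogen. C6 is double-bonded to C1, which also bears one hydrogen. C1 is joined by a single bond to C4. And what does C4 carry? A cyclopropyl group, and a double bond to O8.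

So you have a chain of five atoms, O3, C6, C1, C4 and O8, with an oxygen at each end. Which of the two oxygens holds the silicon? O3 does, and O8 holds none.

Which bonds must change? Begin at the silicon. O8-Si9 forms and O3-Si9 breaks. Si9 keeps its two methyl groups and its hydrogen throughout.

What happens in the chain itself? Each of its four bonds changes in the drawing. C4-C1 rises to a double bond, and C6-O3 rises to a double bond. O8-C4 drops to a single bond, and C1-C6 drops to a single bond.

The cyclopropyl ring has three carbons, and you find it unchanged on both sides of the arrow.

What is new on the right, in `C[SiH:9](C)[O:8]/[C:4](=[CH:1]\[CH:6]=[O:3])C1CC1`? O8 now bears the silicon, and C4 bears O8 by a single bond beside its cyclopropyl group. C6 now ends the chain as an aldehyde carbon, with its hydrogen and a double bond to O3, which bears no silicon.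

B3LYP-D3(BJ)/def2-SVP for energies, geometries and harmonic frequencies alike, an ideal gas at 298.15 K and 1 atm; in this class one molecule passes through the saddle point, and barriers count from the reactant at its lowest located minimum. The Gibbs free energy of activation is the electronic barrier plus the changes in zero-point energy and thermal enthalpy, plus the entropy term, which is minus the temperature times the change in entropy. 7.4 kcal/mol in electronic energy, 9.2 kcal/mol in free energy: a correction of +1.8 kcal/mol. The entropy term alone comes to +2.5 kcal/mol: a single molecule keeps its translation and nearly all its rotation on the way to the saddle point. 106 reactions of the class are counted: their median correction is +1.2 kcal/mol, and four of five run from +0.4 kcal/mol to +2.2 kcal/mol; here it lies inside that range. Among these reactions a correction of +1.2 kcal/mol brought the electronic barrier to the one in free energy, within a margin of 1.0 kcal/mol, in at least four cases in five. 7.4 kcal/mol plus 1.2 kcal/mol makes 8.6 kcal/mol; computed: 9.2 kcal/mol; the gap, 0.6 kcal/mol, lies inside the margin.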